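What barrier and what transition state belong to the step `[H]/N=[C:1]1\[CH:3]([CH:9]=C)[C:5]1(C)N>>[H]/N=[C:1]([CH:9]=C)/[CH:3]=[C:5](\C)N`?

The forecaster thought of a ring opening in a three-membered ring, coupled to a shift of the vinyl group. As drawn, C1, C3 and C5 make up that ring. C1 carries the imine group, C3 carries the vinyl group through C9, and C5 carries a methyl group and an amino group. In the drawn product, C1-C9 forms, C1-C5 and C3-C9 break, and C5-C3 rises to a double bond.

The forecaster reasoned that the amino group on C5 should stabilize positive character at that carbon. It reasoned that the imine nitrogen on C1 should take up negative character. The forecaster concluded that breaking C1-C5 would be the easy part. It expected the vinyl group to migrate from C3 to C1 across the partly opened ring, and it judged that motion to be soft. The forecaster argued that a plain opening of a three-membered ring would be very costly. It reasoned that the push-pull substitution would bring that cost down. For the transition state, the forecaster expected C1-C5 to be essentially gone, since the charge separation should be mostly developed by then. It expected C3-C9 to be only partly broken, since the vinyl group should still be bridging C3 and C1. The forecaster judged that one bond far along, another modestly stretched and a new C1-C9 bond still long would make a central transition state.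

The answer now takes these questions in turn, beginning with the energy. On the energy side, energies are given in electronic energy at M06-2X/def2-TZVP//B3LYP-D3(BJ)/def2-SVP in the gas phase, unless something else is named, and a barrier is counted from the minimum at the reactant end of the path. Over the whole step the calculation has a -27.4 kcal/mol reaction energy in electronic energy between the minima at the two ends of the path at M06-2X/def2-TZVP//B3LYP-D3(BJ)/def2-SVP in the gas phase. The climb in this step comes out as a 79.8 kcal/mol barrier in electronic energy above the minimum at the reactant end of the path at M06-2X/def2-TZVP//B3LYP-D3(BJ)/def2-SVP in the gas phase. The blind forecast of 32.0 kcal/mol for the barrier in electronic energy above the minimum at the reactant end of the path at M06-2X/def2-TZVP//B3LYP-D3(BJ)/def2-SVP in the gas phase lies 47.8 kcal/mol under the calculated value.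

Next comes the geometry, starting with the ring bond that opens. The optimised structures give C1-C5 measuring 1.47 Å at the reactant end of the path and C1-C5 measuring 1.65 Å at the transition state. The forecast of 2.25 Å for C1-C5 is 0.60 Å longer than the calculated value.

The bond that ties the vinyl group to C3 is the second one to break. Its computed values are C3-C9 measuring 1.48 Å at the reactant end of the path and C3-C9 measuring 1.89 Å at the transition state. For this bond, the forecast of 1.95 Å for C3-C9 is 0.06 Å longer than the calculated value and counts as a hit.

The new bond appears in the calculation with C1-C9 measuring 1.62 Å, and the other end of its path has C1-C9 measuring 1.50 Å at the product end of the path. The forecaster expected this bond to be still long at the transition state, but it comes out shorter than that guess suggests. C1-C9 at the transition state, 1.62 Å, and C1-C5, 1.65 Å, are about the same.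

The last question is the look of the transition state, and it needs bond orders. Here bond orders are Wiberg bond orders in the IAO basis and charges are IAO charges, at B3LYP-D3(BJ)/def2-SVP. The saddle point carries C1-C9 with a bond order of 0.68 at the transition state, C1-C5 with a bond order of 0.67 and C3-C9 with a bond order of 0.44. The link between the two ring carbons that stay joined appears as C5-C3 with a bond order of 1.08.

How far has each bond come? C1-C9 stands at 66% of its change in bond order, while C1-C5 stands at 31% of its change in bond order. C3-C9 stands at 58% of its change in bond order. At the transition state, C3-C9 is further along than C1-C5. The path has a single stage. The three forming and breaking bonds have made 52% of their change in bond order on average at the transition state. The blind forecast that the transition state would be central holds: the transition state is central.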